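`C1C[C:8]([CH-:4][N+:7](C2CC2)=[CH2:9])=[C:2]([CH3:1])C1>>C1C/[C:8](=[CH:4]/[N:7](C2CC2)[CH3:9])[C:2](=[CH2:1])C1`

`CC[N+:7](=[CH2:9])[CH-:4][C:8]1=[C:2]([CH3:1])CCC1>>CC[N:7]([CH3:9])/[CH:4]=[C:8]1/CCC[C:2]1=[CH2:1]`

The pair shown is made of two reactions of a single class: each time, from left to right as drawn, a [1,6] shift of hydrogen from a methyl group, cis to the dipole on the far carbon of the vinyl group, to the methylene end of a vinyl azomethine ylide, giving an N-methyl-1-aminodiene.

Same in the cyclopropyl member and the ethyl member: everything apart from one group, including a five-membered all-carbon ring. Left-hand side, for both: the ring has its double bond between C2 and C8. C2 carries the methyl carbon C1, with H1 on it. C8 carries C4, which bears a formal minus charge and is joined to N7; N7 bears a formal plus charge and is doubly bonded to the methylene carbon C9. Right-hand side, for both: no formal charges, and the former H1 stands on C9, which is a methyl carbon on N7. New there: the H1-C9 bond. Gone: the H1-C1 bond. C1-C2 rises to a double bond, outside the ring, and C8-C4 rises to a double bond; C2-C8 drops to a single bond, and N7-C9 drops to a single bond. The one changed group: a cyclopropyl group in the cyclopropyl member, an ethyl group in the ethyl member. On both sides it sits directly on N7, an atom whose bonds change. On the left-hand side H1 is on C1, four bonds away from N7; on the right-hand side it is on C9, one bond away.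

The four numbers rest on the structures optimised in the gas phase; what is compared throughout is the electronic reaction energy at B3LYP-D3(BJ)/def2-SVP; a difference of 1.0 kcal/mol or less is too close to call; above that, the lower reaction energy is the more negative or less positive one; for both members the reaction energy is taken between the reactant and the product, each at its lowest located minimum, right-hand side less left-hand side.

In the gas phase the reaction energy of the cyclopropyl member is -21.6 kcal/mol and that of the ethyl member -18.6 kcal/mol; the difference comes to 3.0 kcal/mol, and the lower value belongs to the cyclopropyl member.

Taken in a conductor-like polarizable continuum model of toluene, the reaction energy is -21.2 kcal/mol in the cyclopropyl member's case and -18.2 kcal/mol in the ethyl member's: the cyclopropyl member is lower in reaction energy by 3.0 kcal/mol.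

On paper, the ethyl member's reaction forwards and the cyclopropyl member's backwards add up to an exchange, whose energy is the ethyl member's reaction energy less the cyclopropyl member's.

The shifts from the gas phase to the conductor-like model of toluene are +0.4 kcal/mol (the cyclopropyl member) and +0.4 kcal/mol (the ethyl member); the difference is +3.0 kcal/mol both times: unchanged to the tenth.

For this class the count runs over 58 pairs, which draw on 63 reactions: 0.7 kcal/mol is the median size of a difference's change, 0.4 kcal/mol that of a reaction energy's shift; in eight pairs out of ten the change is 1.0 kcal/mol or less; ranking is possible in the gas phase for 51 pairs: in the conductor-like model of toluene the ranking comes out the same in 51, opposite in none, too close to call in none; this pair is one of the pairs counted for the class.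

For a pair of the class that was not counted, estimate the difference in the conductor-like model of toluene by the one in the gas phase; eight times out of ten the two lie within 1.0 kcal/mol; of the 51 ranked pairs the ranking survives in 51; in this class one reaction energy alone shifts no more than a difference changes: 0.4 kcal/mol against 0.7 kcal/mol in the median; agreement between the two settings is counted; the accuracy of the continuum model is a separate matter.

In this pair the difference is the same to the tenth at both settings, within the rule's 1.0 kcal/mol; in the gas phase as in the conductor-like model of toluene, the lower reaction energy belongs to the cyclopropyl member.

How often such an estimate holds was counted on some computed cases of the class; for further cases it may hold less often.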